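Question: for the addition of the azide `C[Si](C)(C)C[N:2]=[N+:6]=[N-:5]` to cyclopropene `[CH:3]1=[CH:4]C1`, follow the bond changes along the computed path and say where the barrier lies and in what order the new bonds close.

Two bonds have to be made, and none of the drawn bonds is cut outright. N2-C4 forms between the nitrogen that carries the silylmethyl group and one alkene carbon of the three-membered ring. N5-C3 forms between the terminal nitrogen of the azide and the other alkene carbon. The labelled reaction is `C[Si](C)(C)C[N:2]=[N+:6]=[N-:5].C1[CH:4]=[CH:3]1>>C[Si](C)(C)C[N:2]1[N:6]=[N:5][C@H:3]2C[C@@H:4]12`. In the product `C[Si](C)(C)C[N:2]1[N:6]=[N:5][C@H:3]2C[C@H:4]21` the central nitrogen N6 is flanked by N2 and N5, and the carbons C3 and C4 stay joined, so a new ring of five members is fused onto the three-membered carbon ring. C4-C3 drops to a single bond. N2-N6 drops to a single bond as well. The formal charges drawn on N6 and N5 in the azide are gone in the product. At the saddle point the reacting atoms N2, N6, N5, C3 and C4 form a ring of five atoms.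

Three things are open. How high is the barrier? Where on the path does the transition state lie? Do the two new bonds close one after the other, or both at once?

Two conventions are needed to read the path. For the energies, the level is B3LYP-D3(BJ)/def2-SVP in the gas phase and the energies are given in electronic energy, unless something else is named; a barrier is counted from the complex of the two partners. For the electronic description, charges are IAO charges and bond orders are Wiberg bond orders in the IAO basis.

The walk begins at the reactant end of the stretch, and the things to look at there are the two nitrogen-carbon distances across the gap between the partners. In the calculation, 2% into the stretch of the path in which the bonds change, the electronic energy at B3LYP-D3(BJ)/def2-SVP in the gas phase stands at 6.2 kcal/mol above the complex of the two partners; N2-C4 is 2.51 Å long (bond order 0.07), N5-C3 is 2.63 Å long (0.06).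

Next comes the top of the profile. As to its place, the transition state comes at 31% of the stretch of the path in which the bonds change. The climb itself comes out as a barrier of 11.8 kcal/mol in electronic energy above the complex of the two partners at B3LYP-D3(BJ)/def2-SVP in the gas phase. On the same geometries, the second method yields a barrier of 15.4 kcal/mol in electronic energy above the complex of the two partners at ωB97M-V/def2-TZVP//B3LYP-D3(BJ)/def2-SVP in the gas phase.

Beyond the top, the same two contacts remain the ones to watch, now on the product side, where the fused bicycle takes its shape. Here, 73% into the stretch of the path in which the bonds change, the electronic energy at B3LYP-D3(BJ)/def2-SVP in the gas phase stands at 15.3 kcal/mol below the complex of the two partners; N2-C4 is 1.77 Å long (bond order 0.78), N5-C3 is 1.79 Å long (0.80).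

That leaves the question of sequence for the two new bonds, which is settled by following both bond orders over the whole stretch: along the path N2-C4 and N5-C3 change together.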